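Question: how high is the barrier of the cycloaddition `C[C:9]([CH:2]=[CH2:4])=[CH2:7].O=C[C:6](Br)=[CH2:1]>>C[C:9]1=[CH:2][CH2:4][C@:6](Br)(C=O)[CH2:1][CH2:7]1`, and what does that number depend on?

Start from the drawn structures. In `C[C:9]([CH:2]=[CH2:4])=[CH2:7]` a methyl group sits on C9, next to the methylene end C7, while C2 and C4 carry only hydrogen. In `O=C[C:6](Br)=[CH2:1]` C6 bears both the bromine atom and the aldehyde group, and C1 is a plain methylene end. C4-C6 forms and C7-C1 forms, so a cyclohexene ring closes with a quaternary C6. The saddle point is endo, with the reacting atoms in a ring of six.

The forecaster reasoned that the aldehyde group and the bromine atom make the bromo-aldehyde partner a strong acceptor. It reasoned that the methyl group makes the other partner a better donor. The forecaster thought that the bromine atom near the forming bond to the quaternary carbon would add something to the climb. For the reaction energy it expected a large release from trading two pi bonds for two sigma bonds, and it expected the loss of conjugation with the aldehyde group to trim that release.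

An energy now needs its convention: the level is ωB97M-V/def2-TZVP//B3LYP-D3(BJ)/def2-SVP in the gas phase and the energies are given in electronic energy, unless something else is named; a barrier is counted from the separated molecules. The calculation finds a barrier of 14.5 kcal/mol in electronic energy above the separated molecules at ωB97M-V/def2-TZVP//B3LYP-D3(BJ)/def2-SVP in the gas phase. The blind forecast of 15.0 kcal/mol for the barrier in electronic energy above the separated molecules at ωB97M-V/def2-TZVP//B3LYP-D3(BJ)/def2-SVP in the gas phase came out 0.5 kcal/mol too high, which counts as a hit. On the energy of the whole step, the blind forecast of -40.0 kcal/mol for the reaction energy in electronic energy between the separate, relaxed molecules of the two sides at ωB97M-V/def2-TZVP//B3LYP-D3(BJ)/def2-SVP in the gas phase came out 9.9 kcal/mol too high.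

Next comes the kind of energy. With the vibrations' ground-state term included, the same saddle point has a barrier of 16.0 kcal/mol in electronic energy with zero-point energy above the separated molecules at ωB97M-V/def2-TZVP//B3LYP-D3(BJ)/def2-SVP in the gas phase. The thermal terms lead to a barrier of 15.5 kcal/mol in enthalpy above the separated molecules at ωB97M-V/def2-TZVP//B3LYP-D3(BJ)/def2-SVP in the gas phase. The entropy term brings a barrier of 28.8 kcal/mol in free energy (harmonic, 1 atm) above the separated molecules at ωB97M-V/def2-TZVP//B3LYP-D3(BJ)/def2-SVP in the gas phase. The treatment after Grimme places each vibration's entropy between that of a harmonic oscillator and that of a free rotor, closer to the rotor the softer the vibration, and leaves zero-point energy and enthalpy harmonic. Treated this way, the step has a barrier of 29.3 kcal/mol in free energy (low modes after Grimme, 1 atm) above the separated molecules at ωB97M-V/def2-TZVP//B3LYP-D3(BJ)/def2-SVP in the gas phase. In the other standard state it has a barrier of 27.4 kcal/mol in free energy (low modes after Grimme, 1 M) above the separated molecules at ωB97M-V/def2-TZVP//B3LYP-D3(BJ)/def2-SVP in the gas phase.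

Finally the level of theory: keeping the structures of the saddle point and of the minima on both sides as B3LYP-D3(BJ)/def2-SVP gave them, the barrier in electronic energy above the separated molecules in the gas phase is 6.4 kcal/mol at B3LYP-D3(BJ)/def2-SVP, 15.7 kcal/mol at B3LYP/6-31G(d), 6.0 kcal/mol at B3LYP-D3(BJ)/6-31G(d), 8.0 kcal/mol at PBE0-D3(BJ)/def2-TZVP and 14.5 kcal/mol at ωB97M-V/def2-TZVP.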